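Which bonds have to be broken and made in the step `COC(=O)[C:9]1=[C:3](OC(F)(F)F)[C@@H:6]2[CH:4]=[CH:8][C@H:7]1[CH2:2][CH2:1]2>>COC(=O)[c:9]1[c:3](OC(F)(F)F)[cH:6][cH:4][cH:8][cH:7]1.[CH2:2]=[CH2:1]`? The step drawn here, read from left to right, is a retro-Diels-Alder loss of an alkene from a bicyclooctadiene to an arene. C6-C1 and C7-C2 are the two bonds that break. Each of the new bonds joins atoms that are already neighbours in the reactant, and the product side holds no link between atoms drawn apart on the left. C2-C1, a single bond in the reactant, rises to a double bond in the product `[CH2:2]=[CH2:1]`, which is ethene. Its two carbons, C1 and C2, are the methylene groups of the saturated bridge of the reactant, and each carries two hydrogens. Three two-carbon bridges join the two bridgehead carbons of the reactant. The bridgeheads are C6 and C7, each with one hydrogen, and both are stereocentres as drawn. C6-C3, C6-C4, C9-C7 and C7-C8, all drawn single in the reactant, gain double-bond character as bonds of the new arene ring. C3-C9 and C8-C4 are the two drawn double bonds of the reactant, and in the product they are ring bonds of the arene. C4 and C8 carry one hydrogen each. C9 bears the methyl ester group, and C3, its neighbour, bears the trifluoromethoxy group through oxygen. The ring product `COC(=O)[c:9]1[cH:7][cH:8][cH:4][cH:6][c:3]1OC(F)(F)F` is a methyl benzoate with that trifluoromethoxy group on the ring carbon beside the ester-bearing one, and C6 and C7 are ring carbons with no stereocentre left. Reaction energies are differences between the separate, relaxed molecules of the two sides; the geometries come from B3LYP-D3(BJ)/def2-SVP and stay the same at both levels; the comparison is of electronic energies in the gas phase. From B3LYP-D3(BJ)/def2-SVP to ωB97M-V/def2-TZVP this step's reaction energy goes from 0.9 kcal/mol to 4.4 kcal/mol: a shift of +3.5 kcal/mol. Over 149 counted steps of this class, the shift has its median at +3.6 kcal/mol; +2.4 kcal/mol to +5.3 kcal/mol holds eight of ten; among those counted, this step lies inside that span. For a further step of this class, its reaction energy at B3LYP-D3(BJ)/def2-SVP plus 3.6 kcal/mol stands for the one at ωB97M-V/def2-TZVP, give or take 1.7 kcal/mol, that span's farthest reach from its median; the margin tells how well the one level can stand in for the other in this class, not how accurate either is. This step by the rule: 0.9 kcal/mol plus 3.6 kcal/mol comes to 4.5 kcal/mol; at ωB97M-V/def2-TZVP the calculation gives 4.4 kcal/mol; 0.1 kcal/mol apart, inside the margin.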